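A: Start with the drawing: `CCC/[N:8]=[C:2](\C)[CH:5]=[C:7](C)[CH3:6]>>CCC[NH:8]/[C:2](C)=[CH:5]\[C:7](C)=[CH2:6]`. N8 carries a propyl group and is double-bonded to C2, which also bears a methyl group. C5 joins C2 to C7. C7 carries two methyl groups, and one of them is C6, which holds H6.

B: Which bonds have to change?

A: H6-C6 breaks and H6-N8 forms in the same step. C6-C7 rises to a double bond and C5-C2 rises to a double bond. C7-C5 drops to a single bond and C2-N8 drops to a single bond.

A: The step drawn here, read from left to right, is a [1,5] sigmatropic shift of hydrogen from a methyl group, cis to the imine carbon and facing the lone pair of nitrogen, to the nitrogen of a 1-azadiene, giving a dienamine.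

B: What would the structures alone lead one to expect?

A: The forecaster reasoned that the chain would have to bend to let two distant ends share H6. In the forecaster's view the nitrogen end would help somewhat through its lone pair. It expected the methyl groups on C2 and C7 to give further help. The forecaster judged that C6 would offer no acidifying group. It concluded that the barrier would sit somewhat below that of a plain all-carbon shift.

B: And the energy of the product?

A: The forecaster argued that a carbon-nitrogen double bond would outweigh a carbon-carbon double bond plus the gain from the new bond to nitrogen. It expected the conjugation to be comparable on both sides. It concluded that the step would be mildly uphill.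

B: Now the calculation.

A: Here the level is ωB97M-V/def2-TZVP//B3LYP-D3(BJ)/def2-SVP in the gas phase, energies are told in electronic energy and a barrier is measured from the reactant at its lowest located minimum, save where something else is named. The calculation gives a 27.6 kcal/mol barrier above the reactant at its lowest located minimum, in electronic energy at ωB97M-V/def2-TZVP//B3LYP-D3(BJ)/def2-SVP in the gas phase.

B: And the forecast of the climb?

A: The blind forecast of 34.0 kcal/mol for the barrier in electronic energy above the reactant at its lowest located minimum at ωB97M-V/def2-TZVP//B3LYP-D3(BJ)/def2-SVP in the gas phase lies 6.4 kcal/mol over the calculated value.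

B: Add the zero-point energy.

A: That brings a 25.0 kcal/mol barrier above the reactant at its lowest located minimum, in electronic energy with zero-point energy at ωB97M-V/def2-TZVP//B3LYP-D3(BJ)/def2-SVP in the gas phase. Next stands a 24.4 kcal/mol barrier above the reactant at its lowest located minimum, in enthalpy at ωB97M-V/def2-TZVP//B3LYP-D3(BJ)/def2-SVP in the gas phase.

B: Free energy?

A: The harmonic treatment yields a 26.3 kcal/mol barrier above the reactant at its lowest located minimum, in free energy (harmonic, 1 atm) at ωB97M-V/def2-TZVP//B3LYP-D3(BJ)/def2-SVP in the gas phase. The treatment of the soft modes brings a 25.8 kcal/mol barrier above the reactant at its lowest located minimum, in free energy (low modes after Grimme, 1 atm) at ωB97M-V/def2-TZVP//B3LYP-D3(BJ)/def2-SVP in the gas phase.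

B: What does the standard state mean here?

A: The standard state of a free energy is the reference concentration at which every dissolved species is taken to stand. On that footing stands a 26.3 kcal/mol barrier above the reactant at its lowest located minimum, in free energy (harmonic, 1 M) at ωB97M-V/def2-TZVP//B3LYP-D3(BJ)/def2-SVP in the gas phase. Its counterpart is a 25.8 kcal/mol barrier above the reactant at its lowest located minimum, in free energy (low modes after Grimme, 1 M) at ωB97M-V/def2-TZVP//B3LYP-D3(BJ)/def2-SVP in the gas phase.

B: So far the count began at the reactant's lowest minimum. What of the end of the path itself?

A: From there the calculation has a 27.6 kcal/mol barrier above the minimum at the reactant end of the path, in electronic energy at ωB97M-V/def2-TZVP//B3LYP-D3(BJ)/def2-SVP in the gas phase.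

B: Where does the step lead?

A: The path ends with a 2.7 kcal/mol reaction energy between the minima at the two ends of the path, in electronic energy at ωB97M-V/def2-TZVP//B3LYP-D3(BJ)/def2-SVP in the gas phase. The two best minima give a 2.7 kcal/mol reaction energy between the reactant and the product, each at its lowest located minimum, in electronic energy at ωB97M-V/def2-TZVP//B3LYP-D3(BJ)/def2-SVP in the gas phase. Beside these stands a 2.0 kcal/mol reaction energy between the minima at the two ends of the path, in electronic energy at B3LYP-D3(BJ)/def2-SVP in the gas phase. The blind forecast of 5.0 kcal/mol for the reaction energy in electronic energy between the reactant and the product, each at its lowest located minimum at ωB97M-V/def2-TZVP//B3LYP-D3(BJ)/def2-SVP in the gas phase lies 2.3 kcal/mol over the calculated value.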